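I start with what is drawn. The first reaction is `CC[C:6]#[N+:2][CH2-:8].CCC[C:1](C)=[CH2:4]>>CCC[C@:1]1(C)[CH2:8][N:2]=[C:6](CC)[CH2:4]1`, and the second is `CC[C:6]#[N+:2][CH2-:8].COC(=O)C[C:1](C)=[CH2:4]>>CC[C:6]1=[N:2][CH2:8][C@:1](C)(CC(=O)OC)[CH2:4]1`. The nitrile ylide `[CH2-:8][N+:2]#[C:6]CC` is common to both. Its C6 carries an ethyl group, and C8 is a bare methylene end. In each alkene, C4 is the terminal methylene. C1 carries a methyl group and the group that varies: propyl in `[CH2:4]=[C:1](C)CCC`, (methoxycarbonyl)methyl in `[CH2:4]=[C:1](C)CC(=O)OC`. The change therefore sits on C1, an atom that gains a bond. The ester group stands one methylene away from C1. I see two new bonds: C6-C4 forms, and C8-C1 forms. The product ring has five atoms.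

What should the change do? The forecaster reasoned that the barrier would depend on how well the alkene would accept electron density. It judged the two groups at C1 alike in size. It reasoned that the ester would pull on the alkene through the methylene, and that this pull would make the alkene a slightly better partner. It also thought that the carbonyl oxygen might turn toward the nitrogen of the ylide. The forecaster concluded that the (methoxycarbonyl)methyl member would have the lower barrier. It guessed a size for the gap as well.

The setting, unless another is named: electronic energy, ωB97M-V/def2-TZVP//B3LYP-D3(BJ)/def2-SVP, the gas phase, with a barrier measured from the separated molecules. First the direction. The blind forecast that the (methoxycarbonyl)methyl member would have the lower barrier holds: the barrier in electronic energy above the separated molecules at ωB97M-V/def2-TZVP//B3LYP-D3(BJ)/def2-SVP in the gas phase for the (methoxycarbonyl)methyl member, 7.9 kcal/mol, is lower than that for the propyl member, 9.5 kcal/mol. The blind forecast of 1.2 kcal/mol for the gap by which the (methoxycarbonyl)methyl member would lie below the other, both barriers taken in electronic energy above the separated molecules at ωB97M-V/def2-TZVP//B3LYP-D3(BJ)/def2-SVP in the gas phase, came out 0.4 kcal/mol too small, which counts as a hit. I write the pair down once, from one member to the other. The barrier in electronic energy above the separated molecules at ωB97M-V/def2-TZVP//B3LYP-D3(BJ)/def2-SVP in the gas phase of the propyl member lies 1.6 kcal/mol above that of the (methoxycarbonyl)methyl member.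

Now I look inside the transition states. The change sits on C1. The bond to ask about next is C8-C1, and then C6-C4. I take the propyl member. C8-C1 at the transition state of the propyl member, 2.52 Å, is longer than C6-C4, 2.41 Å. I turn to the (methoxycarbonyl)methyl member. C6-C4 at the transition state of the (methoxycarbonyl)methyl member, 2.41 Å, is shorter than C8-C1, 2.54 Å.

How far has each bond come? The bond orders are of Wiberg's kind, in the IAO basis, at B3LYP-D3(BJ)/def2-SVP. C6-C4 and C8-C1 are about equally far along at the transition state of the propyl member. C6-C4 and C8-C1 are about equally far along at the transition state of the (methoxycarbonyl)methyl member. I set the two side by side. The two members are about the same in the C6-C4 distance, the C8-C1 distance, the mean share of their change in bond order that the two forming bonds have made and the synchronicity, all at the transition state. I place the saddle points on the path. The transition state is early in both members.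

Where does each step end? The reaction energy in electronic energy between the separate, relaxed molecules of the two sides at ωB97M-V/def2-TZVP//B3LYP-D3(BJ)/def2-SVP in the gas phase for the propyl member, -76.9 kcal/mol, is higher than that for the (methoxycarbonyl)methyl member, -80.1 kcal/mol.

One comparison of the barriers remains. The barrier in electronic energy above the separated molecules at B3LYP-D3(BJ)/def2-SVP in the gas phase for the propyl member, 6.5 kcal/mol, is higher than that for the (methoxycarbonyl)methyl member, 4.9 kcal/mol.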